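`Clc1ccc[c:1]([C:3](=[O:7])[N-:4][Br:6])c1`

Let us begin at the board with what is drawn. A six-membered aromatic ring carries a chlorine and, meta to that chlorine, the ring carbon C1. C1 holds the carbonyl carbon C3, and C3 holds the oxygen O7 and the nitrogen N4. N4 bears the formal negative charge and the bromine Br6, so the atoms that react stand in a short chain from the ring out to the halogen.

Here is the whole change: `Clc1ccc[c:1]([C:3](=[O:7])[N-:4][Br:6])c1>>Clc1ccc[c:1]([N:4]=[C:3]=[O:7])c1.[Br-:6]`.

Reading across the arrow, we see C1-N4 form, while C1-C3 and N4-Br6 break. C3-N4 rises to a double bond, and Br6 ends up as a free bromide ion. On the right, the ring is joined to nitrogen, and C3 sits between N4 and O7.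

The step drawn here, read from left to right, is a Hofmann rearrangement of an N-haloamide anion to an isocyanate and a halide ion.

One saddle point links these two sides, and we want its height. How high is it? Does the number move when we change the kind of energy? From which point do we count it?

We need a convention to begin with: unless something else is named, an energy here is an electronic energy at ωB97M-V/def2-TZVP on geometries from B3LYP-D3(BJ)/ma-def2-SVP (with p functions on hydrogen) in a conductor-like polarizable continuum model of water, and a barrier is counted from the reactant at its lowest located minimum; the geometries were optimised in that medium too. On that footing, the step has a 20.6 kcal/mol barrier in electronic energy above the reactant at its lowest located minimum at ωB97M-V/def2-TZVP//B3LYP-D3(BJ)/ma-def2-SVP (with p functions on hydrogen) in a conductor-like polarizable continuum model of water.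

Now we walk through the kinds of energy, one at a time. Adding the zero-point term, the calculation arrives at an 18.8 kcal/mol barrier in electronic energy with zero-point energy above the reactant at its lowest located minimum at ωB97M-V/def2-TZVP//B3LYP-D3(BJ)/ma-def2-SVP (with p functions on hydrogen) in a conductor-like polarizable continuum model of water. Next in line is enthalpy, where the step has a 19.1 kcal/mol barrier in enthalpy above the reactant at its lowest located minimum at ωB97M-V/def2-TZVP//B3LYP-D3(BJ)/ma-def2-SVP (with p functions on hydrogen) in a conductor-like polarizable continuum model of water. Moving on to free energy, we write down an 18.3 kcal/mol barrier in free energy (harmonic, 1 atm) above the reactant at its lowest located minimum at ωB97M-V/def2-TZVP//B3LYP-D3(BJ)/ma-def2-SVP (with p functions on hydrogen) in a conductor-like polarizable continuum model of water. Treating the low modes after Grimme, the same saddle point carries an 18.4 kcal/mol barrier in free energy (low modes after Grimme, 1 atm) above the reactant at its lowest located minimum at ωB97M-V/def2-TZVP//B3LYP-D3(BJ)/ma-def2-SVP (with p functions on hydrogen) in a conductor-like polarizable continuum model of water.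

The standard state of a dissolved species is the reference concentration or pressure at which its free energy is quoted. On the molar standard state, the harmonic treatment gives an 18.3 kcal/mol barrier in free energy (harmonic, 1 M) above the reactant at its lowest located minimum at ωB97M-V/def2-TZVP//B3LYP-D3(BJ)/ma-def2-SVP (with p functions on hydrogen) in a conductor-like polarizable continuum model of water. With the low modes after Grimme on that standard state, we arrive at an 18.4 kcal/mol barrier in free energy (low modes after Grimme, 1 M) above the reactant at its lowest located minimum at ωB97M-V/def2-TZVP//B3LYP-D3(BJ)/ma-def2-SVP (with p functions on hydrogen) in a conductor-like polarizable continuum model of water.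

Now for the zero of the count. The left side of the arrow holds one species, so there are no two partners to bring together. The minimum at the reactant end of the path is a starting point of its own, though. Counted from there, the step has a 20.5 kcal/mol barrier in electronic energy above the minimum at the reactant end of the path at ωB97M-V/def2-TZVP//B3LYP-D3(BJ)/ma-def2-SVP (with p functions on hydrogen) in a conductor-like polarizable continuum model of water.

Where does the step lead? The path shows a reaction energy of -39.7 kcal/mol in electronic energy between the minima at the two ends of the path at ωB97M-V/def2-TZVP//B3LYP-D3(BJ)/ma-def2-SVP (with p functions on hydrogen) in a conductor-like polarizable continuum model of water. We also have a reaction energy of -43.1 kcal/mol in electronic energy between the minima at the two ends of the path at B3LYP-D3(BJ)/ma-def2-SVP (with p functions on hydrogen) in a conductor-like polarizable continuum model of water.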